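Bonds to make and break, by atom label, read from the drawing: `COc1ccc([C:5]#[N+:3][CH2-:9])cc1.N#C[C:2]#[C:1]C#N>>COc1ccc([C:5]2=[N:3][CH2:9][C:1](C#N)=[C:2]2C#N)cc1`.

As drawn, from left to right, this step is a 1,3-dipolar cycloaddition of a nitrile ylide to an alkyne.

C5-C2 and C9-C1 are the two new bonds, and no bond breaks as drawn. Two molecules stand on the left. The ylide is a chain of three reacting atoms, C5, N3 and C9. C5 is joined to N3 by a triple bond, N3 carries a formal plus charge, and C9, a methylene end, carries a formal minus charge. C5 also bears a benzene ring with a methoxy group para to it. The alkyne is a chain of four carbons with a nitrogen at each end. Its two inner carbons are C2 and C1, joined by a triple bond, and each of them carries one cyano group.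

One molecule stands on the right, and it has no formal charges. It contains a five-membered ring made of four carbons and one nitrogen. Read round that ring, the atoms are C5, N3, C9, C1 and C2, and C2 closes back onto C5. C2-C1 is a double bond here, where the alkyne had a triple bond. Between C5 and N3 the drawing also has a double bond, where the ylide had a triple bond. C9 is a ring methylene lying between N3 and C1. C1 and C2 each have a cyano group as their one neighbour outside the ring, and the benzene ring is the neighbour of C5 outside it.

The comparison is of electronic energies in the gas phase; by reaction energy is meant the difference between the separate, relaxed molecules of the two sides; the geometries come from B3LYP-D3(BJ)/def2-SVP and stay the same at both levels.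

From B3LYP-D3(BJ)/def2-SVP to ωB97M-V/def2-TZVP this step's reaction energy goes from -94.0 kcal/mol to -101.6 kcal/mol; the shift is -7.6 kcal/mol.

In this class, with 296 steps counted, the shift has a median of -2.9 kcal/mol, eight of ten from -4.5 kcal/mol to -2.2 kcal/mol; this step, one of those counted, lies under that span.

With a further step of this class in hand, the estimate of the reaction energy at ωB97M-V/def2-TZVP is the value at B3LYP-D3(BJ)/def2-SVP less 2.9 kcal/mol, allowing 1.6 kcal/mol, that span's farthest reach from its median; such a margin covers the move from one level to the other and says nothing of the error left at the second.

For this step the rule yields -94.0 kcal/mol less 2.9 kcal/mol, that is -96.9 kcal/mol; the calculation at ωB97M-V/def2-TZVP has -101.6 kcal/mol; the difference, 4.7 kcal/mol, is outside the margin.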